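The difluoromethyl member: `CC(=O)[N-:2]/[N+:8](C)=[N:3]/C(F)F.Br[C:5]#[CH:9]>>CC(=O)[N:2]1[N:8](C)[N:3](C(F)F)[C:5](Br)=[CH:9]1` The cyclopropyl member: `CC(=O)[N-:2]/[N+:8](C)=[N:3]/C1CC1.Br[C:5]#[CH:9]>>CC(=O)[N:2]1[N:8](C)[N:3](C2CC2)[C:5](Br)=[CH:9]1`

The two reactions shown share their class: either one, taken from left to right as drawn, is a 1,3-dipolar cycloaddition of an azimine to an alkyne.

One change separates the two structures: the group on N3 is difluoromethyl in the difluoromethyl member and cyclopropyl in the cyclopropyl member. Everything else here goes for both members. Left-hand side: two molecules. One is the azimine, a chain of N2, N8 and N3. N2 has the acetyl group and the formal negative charge, N8 has the methyl group and the formal positive charge, and N8 and N3 share a double bond. The other is the alkyne, with bromine on C5 and hydrogen on C9. Right-hand side: one neutral molecule, a five-membered ring of N2, N8, N3, C5 and C9, with both formal charges gone. New bonds: N3-C5 forms, joining the chain end with the changed group to the carbon with bromine. N2-C9 forms, joining the chain end with the acetyl group to the carbon with hydrogen. N3-N8 drops to a single bond. C5-C9 drops to a double bond. No bond breaks as drawn. Position of the changed group: directly on N3 on each side, so on an atom whose bonds change. On the left-hand side, N3 is a chain end; on the right-hand side, it is a ring atom between N8 and C5.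

Which member has the lower, that is the more negative, reaction energy is said only for differences above 1.0 kcal/mol; for both members the reaction energy is taken between the separate, relaxed molecules of the two sides, right-hand side less left-hand side; the four numbers rest on the structures optimised in the gas phase; the four reaction energies are electronic energies, computed at B3LYP-D3(BJ)/def2-SVP. The difluoromethyl member's reaction energy in the gas phase amounts to -74.1 kcal/mol, the cyclopropyl member's to -68.1 kcal/mol; the difference comes to 6.0 kcal/mol, and the lower value belongs to the difluoromethyl member. Taken in a conductor-like polarizable continuum model of toluene, the reaction energy is -72.2 kcal/mol in the difluoromethyl member's case and -64.7 kcal/mol in the cyclopropyl member's, so that the difluoromethyl member lies 7.5 kcal/mol lower. Subtracting the difluoromethyl member's reaction energy from the cyclopropyl member's gives the energy of a formal exchange: the cyclopropyl member's reaction forwards, the difluoromethyl member's backwards. The step from the gas phase to the conductor-like model of toluene changes the reaction energy of the difluoromethyl member by +1.9 kcal/mol and that of the cyclopropyl member by +3.4 kcal/mol; that takes the difference from +6.0 kcal/mol to +7.5 kcal/mol: a change of 1.5 kcal/mol. From 377 reactions of this class 570 pairs were formed and counted: the median sizes are 3.7 kcal/mol for the shift of a reaction energy and 0.8 kcal/mol for the change of a difference; in eight pairs out of ten the change stays at 1.7 kcal/mol or less; a lower member can be named in the gas phase in 447 pairs: in the conductor-like model of toluene the same member is lower in 423, the other in none, and the call is too close in 24; this pair was itself counted. For a pair of the class that was not counted, the difference in the gas phase serves as the estimate in the conductor-like model of toluene, to within 1.7 kcal/mol eight times out of ten; of the 447 ranked pairs the ranking survives in 423; the 0.8 kcal/mol of a difference compares with 3.7 kcal/mol for a reaction energy on its own: at least double; agreement between the two settings is counted; the accuracy of the continuum model is a separate matter. In this pair the difference changes by 1.5 kcal/mol, within the rule's 1.7 kcal/mol; in the gas phase as in the conductor-like model of toluene, the lower reaction energy belongs to the difluoromethyl member.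

How often such an estimate holds was counted on some computed cases of the class; for further cases it may hold less often.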